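Question: how does the step `CC(=O)[C:3]#[N+:5][N-:9]C.C1C[C:2](=[O:6])CCO1>>CC(=O)[C:3]1=[N:5][N:9](C)[C:2]2(CCOCC2)[O:6]1` proceed, and how high is its barrier?

On the left, C3 carries an acetyl group and is drawn with a triple bond to N5, which bears a formal positive charge. N9, bonded to N5, bears a formal negative charge and a methyl group. In the other molecule, C2 is the carbonyl carbon of a six-membered ring, O6 is its carbonyl oxygen, and a methylene group stands on each side of C2. The step drawn here, read from left to right, is a 1,3-dipolar cycloaddition of a nitrile imine to a carbonyl group. Partner A is `C[N-:9][N+:5]#[C:3]C(C)=O`, which bears C3, N5 and N9, and partner B is `[O:6]=[C:2]1CCOCC1`, which bears C2 and O6.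

Two bonds form, C3-O6 and N9-C2. O6-C2 drops to a single bond, and C3-N5 is drawn triple on the left and double on the right. The product holds a new five-membered ring, which shares one carbon with the old six-membered ring. How far have the new bonds come at the transition state, and where does it lie between reactant and product?

Charges are IAO charges and bond orders are Wiberg bond orders in the IAO basis, at B3LYP-D3(BJ)/def2-SVP. At the saddle point the reacting atoms form a ring of five atoms, with lengths of 2.12 Å for C3-O6 and 2.17 Å for N9-C2 at the transition state. The product end has C3-O6 at 1.38 Å at the product end of the path and N9-C2 at 1.48 Å. The new bonds carry a C3-O6 bond order of 0.22 at the transition state and an N9-C2 bond order of 0.27. Alongside them stand a C3-N5 bond order of 2.02, an O6-C2 bond order of 1.57 and an N9-N5 bond order of 1.45. In the calculation, the two forming bonds have made 25% of their change in bond order on average. The structure has a synchronicity of 0.86 at the transition state. The saddle point is early. The path has a single stage.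

Which partner gives electrons? Partner A has given up 0.11 e of charge at the transition state, and partner B has taken up 0.11 e of charge at the transition state. Between the frontier orbitals, the gap from the HOMO of partner A to the LUMO of partner B at B3LYP-D3(BJ)/def2-SVP, 5.8 eV, is larger than the gap from the HOMO of partner B to the LUMO of partner A at B3LYP-D3(BJ)/def2-SVP, 5.3 eV.

What does it cost to bend each partner into shape? For the energies, what follows is electronic energy with zero-point energy at ωB97M-V/def2-TZVP on geometries from B3LYP-D3(BJ)/def2-SVP in the gas phase, with each barrier counted from the complex of the two partners, wherever nothing else is named. The electronic distortion energy of partner B at B3LYP-D3(BJ)/def2-SVP in the gas phase, 6.6 kcal/mol, is smaller than that of partner A, 15.9 kcal/mol. The 15.9 kcal/mol of electronic energy to distort partner A, the 6.6 kcal/mol of electronic energy to distort partner B and the electronic interaction energy of -20.4 kcal/mol between them add up to the barrier of 2.1 kcal/mol in electronic energy above the separated molecules at B3LYP-D3(BJ)/def2-SVP in the gas phase.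

How high is the climb on the main energy scale? The calculation gives a 13.5 kcal/mol barrier at ωB97M-V/def2-TZVP//B3LYP-D3(BJ)/def2-SVP in the gas phase, in electronic energy with zero-point energy, above the complex of the two partners. Where does the step end? It ends with a -43.4 kcal/mol reaction energy at ωB97M-V/def2-TZVP//B3LYP-D3(BJ)/def2-SVP in the gas phase, in electronic energy with zero-point energy, between the minima at the two ends of the path.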